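`C[C:8](C)=[S+:5][O-:9].CO/[CH:2]=[CH:6]/C=O>>CO[C@H:2]1[O:9][S:5][C:8](C)(C)[C@@H:6]1C=O`

`C[C:8](C)=[S+:5][O-:9].CC/[CH:2]=[CH:6]/C=O>>CC[C@@H:2]1[O:9][S:5][C:8](C)(C)[C@H:6]1C=O`

The two reactions shown share their class: either one, taken from left to right as drawn, is a 1,3-dipolar cycloaddition of a sulfine (a thiocarbonyl oxide) to an alkene.

Same in both members: the left-hand side pairs the sulfine, with two methyl groups on C8, S5 bonded to C8 and O9 bonded to S5, with an alkene that carries a formyl group on C6. The right-hand side of each member is a single molecule, a five-membered ring that runs C2, O9, S5, C8, C6 and closes back on C2. Two bonds are new there, the same two in both members: C8-C6 forms and O9-C2 forms. C8-S5 drops to a single bond, and C6-C2 drops to a single bond. What is gone from the right-hand side, then, is those two double bonds and the formal charges on S5 and O9.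

The one group that differs sits on C2: methoxy in the methoxy member, attached through its oxygen, and ethyl in the ethyl member, attached through carbon. On the left-hand side C2 is an alkene carbon, double-bonded to C6. On the right-hand side C2 is a ring carbon bonded to O9. On both sides the group stands directly on an atom whose bonds change, with C6 next to it.

The four reaction energies are electronic energies, computed at B3LYP-D3(BJ)/def2-SVP; structures are not part of the comparison: reactants and products are the gas-phase ones in both media; lower means more negative or less positive, and a lower member is named only where the two differ by more than 1.0 kcal/mol; a reaction energy is, for both members, the difference between the separate, relaxed molecules of the two sides, left-hand side subtracted from right-hand side.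

The methoxy member has a reaction energy of -33.5 kcal/mol in the gas phase, the ethyl member one of -33.9 kcal/mol; neither is named as the lower, since 0.4 kcal/mol is too close to call.

The reaction energies in a conductor-like polarizable continuum model of acetonitrile are -28.0 kcal/mol (the methoxy member) and -29.6 kcal/mol (the ethyl member); the two differ by 1.6 kcal/mol, with the ethyl member the lower.

Run the ethyl member's reaction forwards and the methoxy member's backwards, on paper: the energy of that exchange is the ethyl member's reaction energy less the methoxy member's.

The shifts from the gas phase to the conductor-like model of acetonitrile are +5.5 kcal/mol (the methoxy member) and +4.3 kcal/mol (the ethyl member); with its sign, the difference is -0.4 kcal/mol before and -1.6 kcal/mol after the change, 1.2 kcal/mol apart.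

In this class, where 480 pairs of 376 reactions are counted, signs aside, the median is 3.4 kcal/mol for a reaction energy's shift and 0.6 kcal/mol for a difference's change, and 1.1 kcal/mol bounds the change in eight pairs out of ten; of 374 pairs with a lower member in the gas phase, that member is still the lower in the conductor-like model of acetonitrile in 338, the other one in none, and the call is too close in 36; this pair was itself counted.

If the pair is a new one of this class, the difference in the gas phase is kept as the estimate in the conductor-like model of acetonitrile, with 1.1 kcal/mol either way covering eight cases out of ten; the lower member stays the lower in 338 of 374 pairs that can be ranked; the 0.6 kcal/mol of a difference compares with 3.4 kcal/mol for a reaction energy on its own: at least double; the accuracy of the continuum model is not what these counts test.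

The rule, applied to this pair, misses by 1.2 kcal/mol, outside the 1.1 kcal/mol allowed; and a ranking is possible in the conductor-like model of acetonitrile (the ethyl member lower) but not in the gas phase.

How often such an estimate holds was counted on some computed cases of the class; for further cases it may hold less often.

Oxidised sulfur needs a larger basis than def2-SVP. B3LYP-D3(BJ)/def2-SVP puts the gas-phase reaction energies too low: on the same geometries ωB97M-V/def2-TZVP gives -28.0 kcal/mol for the methoxy member and -27.8 kcal/mol for the ethyl member.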